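`N#C[C:7]1=[CH:6][CH:1]=[CH:8]C1.COC[C:2](C)=[S:3]>>COC[C@@:2]1(C)[C@H:8]2C[C@:7](C#N)([CH:6]=[CH:1]2)[S:3]1`

`N#C[C:7]1=[CH:6][CH:1]=[CH:8]C1.C[C:2](c1ncco1)=[S:3]>>C[C@:2]1(c2ncco2)[C@H:8]2C[C@:7](C#N)([CH:6]=[CH:1]2)[S:3]1`

The two reactions drawn here belong to one class: read from left to right, each is a hetero-Diels-Alder reaction of a diene with a thiocarbonyl compound.

Common to the methoxymethyl member and the oxazol-2-yl member is the diene, a five-membered carbocycle with the double bonds C6-C7 and C8-C1 joined through the single bond C1-C6. A cyano group sits on C7, and a ring methylene carbon links C7 to C8. Each partner is a thiocarbonyl compound with the carbon-sulfur double bond C2-S3 and a methyl group on C2. Two bonds form in both reactions: C8-C2 joins one end of the diene to the thiocarbonyl carbon, and C7-S3 joins the cyano-bearing end to sulfur. C2-S3 drops to a single bond, as do C8-C1 and C6-C7, while C1-C6 rises to a double bond. No connection between atoms breaks. The one group that is changed is the other substituent on C2, an atom of the new bond C8-C2. In the methoxymethyl member, a methylene carbon bonded to C2 carries a methoxy group. In the oxazol-2-yl member, C2 is bonded directly to an oxazole ring, a five-membered ring holding one oxygen and one nitrogen, through the ring carbon between those two atoms. Each product is a bridged bicycle: a six-membered ring of C2, S3, C7, C6, C1 and C8, spanned between C7 and C8 by the methylene carbon.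

Two barriers that lie 1.0 kcal/mol or less apart count as too close to call; the zero of both barriers is the separated molecules; no structure is optimised anew for the other kind of energy: geometries and harmonic frequencies are those of B3LYP-D3(BJ)/def2-SVP; the level B3LYP-D3(BJ)/def2-SVP and the gas phase apply to every barrier here; zero-point-corrected means that the zero-point energy of the harmonic vibrations is added to the electronic energy.

In electronic energy the calculation gives 4.0 kcal/mol for the methoxymethyl member and 6.4 kcal/mol for the oxazol-2-yl member; the methoxymethyl member's is the lower by 2.4 kcal/mol.

The barriers in the zero-point-corrected energy are 5.9 kcal/mol for the methoxymethyl member and 7.8 kcal/mol for the oxazol-2-yl member; between the two lies a gap of 1.9 kcal/mol, the methoxymethyl member being the lower.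

The change from electronic energy to the zero-point-corrected energy moves the methoxymethyl member's barrier by +1.9 kcal/mol and the oxazol-2-yl member's by +1.4 kcal/mol; the gap between the two, counted as the oxazol-2-yl member's barrier less the methoxymethyl member's, changes from +2.4 kcal/mol to +1.9 kcal/mol, by 0.5 kcal/mol.

Over 80 counted pairs, made of 107 reactions of this class, a barrier's move has a median size of 1.3 kcal/mol, a gap's move one of 0.1 kcal/mol, and eight of ten gaps move by no more than 0.3 kcal/mol; where the gap is called in electronic energy, in 57 pairs, the order holds in the zero-point-corrected energy in 57, turns in none and is too close to call in none; the class's count takes in this pair too.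

As for a further pair of this class, the gap in the zero-point-corrected energy is estimated as the gap in electronic energy, plus or minus 0.3 kcal/mol in eight cases of ten; the barriers themselves move at least twice as far: 1.3 kcal/mol in the median against 0.1 kcal/mol; what is counted is what the change of the kind of energy does to a pair's gap, not the error of the harmonic treatment.

Here the gap moves by 0.5 kcal/mol, which is beyond the allowance of 0.3 kcal/mol; the pair's order holds: the methoxymethyl member has the lower barrier in electronic energy and in the zero-point-corrected energy.

How often such an estimate holds was counted on some computed cases of the class; for further cases it may hold less often.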